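Two new bonds have to be made in `Cl[C:1]#[N+:3][O-:2].CC(=O)O[CH:7]=[C:8](C)C>>CC(=O)O[C@H:7]1[O:2][N:3]=[C:1](Cl)[C:8]1(C)C`: C1-C8 and O2-C7. No bond has to be broken outright. C1-N3 drops to a double bond and C8-C7 drops to a single bond. O2-N3 is drawn as a single bond on both sides. The first partner, `[O-:2][N+:3]#[C:1]Cl`, is a nitrile oxide: chlorine stands on C1, C1 is triply bonded to N3, N3 bears a formal positive charge, and O2, bonded to N3, bears a formal negative charge. The ends of this chain are C1 and O2, and these two atoms take up the new bonds. The second partner, `CC(=O)O[CH:7]=[C:8](C)C`, is an enol acetate: the alkene carbon C7 bears one hydrogen and the oxygen of the acetate group, and the alkene carbon C8 bears two methyl groups. The reaction as drawn pairs C1 with C8 and O2 with C7, so the oxygen end of the chain bonds to the carbon that bears the acetate oxygen, and the carbon end bonds to the carbon with the two methyl groups. This pairing closes a ring of five atoms in the product `CC(=O)O[C@H:7]1[O:2][N:3]=[C:1](Cl)[C:8]1(C)C`, running from O2 through N3, C1, C8 and C7 and back to O2. In that product C1 keeps its chlorine, C8 has four carbon neighbours, namely C1, C7 and the two methyl carbons, and C7 carries two oxygens and its hydrogen. The formal charges on N3 and O2 are gone, and the product is drawn neutral at every atom. C7 is a stereocentre as drawn. Neither the chlorine nor the methyl groups nor the acetate group has a bond that changes. C1-C8 and O2-C7 form in the same step, and at the saddle point the reacting atoms C1, N3, O2, C7 and C8 form a ring of five atoms. Each number in a solvent rests on single points at the gas-phase geometries, in electronic energy at B3LYP-D3(BJ)/def2-SVP, and is set against the gas phase; the barrier is counted from the complex of the two partners; up to 0.5 kcal/mol counts as about the same. In the calculation this cycloaddition has a barrier of 12.8 kcal/mol in the gas phase. For acetonitrile, the conductor-like model raises the barrier by 0.3 kcal/mol; SMD lowers it by 0.3 kcal/mol: both count as about the same as in the gas phase. For toluene, the conductor-like model raises the barrier by 0.2 kcal/mol; SMD lowers it by 0.1 kcal/mol: both count as about the same as in the gas phase. In the conductor-like model the barrier comes out about the same in acetonitrile and in toluene: 0.1 kcal/mol apart. By charge is meant the IAO charge. The labelled atoms are C1, N3 and O2 of the first partner and C7 and C8 of the second; at them C1-C8 and O2-C7 form, C1-N3 drops to a double bond, and C8-C7 drops to a single bond. The labelled atoms bear 0.13 e less charge, whatever its sign, at the transition state than at the reactant end of the path. In every 100 steps computed alike whose labelled atoms bear over 0.10 e less charge, signs aside, at the transition state, acetonitrile in the conductor-like model lowers the barrier in 31, raises it in 33 and leaves it about the same in 36: this step belongs to the 36 with about the same barrier; in SMD acetonitrile leaves this step's barrier about the same.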